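`CC(C)C[C:7](=[O:4])[N:3](C)[SiH3:9]`

Start with the groups, and you will see the reacting atoms at once. C7 is a carbonyl carbon: it carries O4, an isobutyl chain through its methylene end, and N3. N3 carries a methyl group and a silyl group, and that silyl silicon, Si9, also bears three hydrogens. The reaction as drawn is `CC(C)C[C:7](=[O:4])[N:3](C)[SiH3:9]>>CC(C)C/[C:7]([O:4][SiH3:9])=[N:3]\C`. As drawn, from left to right, this step is a 1,3-shift of a silyl group from nitrogen to oxygen. What do you have on the left? An amide with its nitrogen silylated, where C7 is double-bonded to O4 and single-bonded to N3. And on the right? A silyl imidate, with Si9 on O4 and the methyl group still on N3. Which bonds does the drawing change? Si9-O4 is the new bond, and Si9-N3 is lost. N3-C7 rises to a double bond. C7-O4 drops to a single bond.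

Each reaction energy is taken between the reactant and the product, each at its lowest located minimum; the energies are electronic, in the gas phase; the geometries come from B3LYP-D3(BJ)/def2-SVP and stay the same at both levels. For this step the calculation gives a reaction energy of 2.9 kcal/mol at M06-2X/def2-TZVP and of 3.8 kcal/mol at ωB97M-V/def2-TZVP; that is a shift of +0.9 kcal/mol. Within the class, over 201 counted steps, the median shift is +1.0 kcal/mol, with eight of ten between +0.6 kcal/mol and +1.4 kcal/mol; among those counted, this step lies inside that span. On a further step of the class, add 1.0 kcal/mol to its reaction energy at M06-2X/def2-TZVP to estimate the one at ωB97M-V/def2-TZVP; 0.4 kcal/mol is the margin (how far that span reaches from its median); it is the shift's spread that the margin measures: how near either level comes to the true value is another matter. This step by the rule: 2.9 kcal/mol plus 1.0 kcal/mol comes to 3.9 kcal/mol; the calculation at ωB97M-V/def2-TZVP has 3.8 kcal/mol; the two values lie 0.1 kcal/mol apart, inside the margin; if the 1.0 kcal/mol is left out, the gap comes to 0.9 kcal/mol.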